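`C[Si](C)(C)O[C:4](=[CH:7]/[CH:6]=[CH2:9])/[CH:2]=[CH:5]\[CH3:11]`

Start with what you can read off the drawing of `C=C/C=C(\C=C/C)O[Si](C)(C)C`. The hydrogen H11 sits on C11, a methyl carbon at one end of the chain, and C11 is bonded to C5. C5 is double-bonded to C2, C2 is joined to C4, and C4 bears the trimethylsilyloxy group through its oxygen. From C4 the chain goes on through a double bond to C7, then to C6, and it stops at C9, a methylene end double-bonded to C6.

Where can H11 go? You have two landing sites on this one chain. In the one-seven hydrogen shift to EZ-alkenes, `C[Si](C)(C)O[C:4](=[CH:7]/[CH:6]=[CH2:9])/[CH:2]=[CH:5]\[CH3:11]>>C[Si](C)(C)O[C:4](/[CH:7]=[CH:6]\[CH3:9])=[CH:2]/[CH:5]=[CH2:11]`, H11-C9 forms and H11-C11 breaks. C11-C5, C2-C4 and C7-C6 each rise to a double bond, while C5-C2, C4-C7 and C6-C9 each drop to a single bond. The product, `C=C/C=C(\C=C/C)O[Si](C)(C)C`, is drawn as the same structure as the reactant. In the one-five hydrogen shift to E-alkene, `C=C/[CH:7]=[C:4](O[Si](C)(C)C)\[CH:2]=[CH:5]/[CH3:11]>>C=C[CH2:7]/[C:4](O[Si](C)(C)C)=[CH:2]\[CH:5]=[CH2:11]`, H11-C7 forms and H11-C11 breaks. C11-C5 and C2-C4 rise to double bonds, C5-C2 and C4-C7 drop to single bonds, and the product is `C=C/C=C(\CC=C)O[Si](C)(C)C`.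

What would you forecast from the drawing alone? The forecaster pictured the chain coiled so that C9 and C11 would come close with no double bond badly distorted. The forecaster expected a nearly linear passage of H11 on the one-seven path that would keep the conjugation intact. It reasoned that the one-five path would have to squeeze H11 through a tight ring along a bent line. It expected that C7 would become saturated, and that one double bond would drop out of conjugation. The forecaster thought that the silyloxy group on C4 would help both paths and would soften the cost at C7 a little. The forecaster expected that the one-seven path would have the lower barrier, and it guessed a figure for the gap.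

Barriers are counted from the reactant at its lowest located minimum; unless something else is named they are given in electronic energy, in the gas phase, at ωB97M-V/def2-TZVP//B3LYP-D3(BJ)/def2-SVP. The blind forecast that the one-seven hydrogen shift to EZ-alkenes path would have the lower barrier holds: the barrier in electronic energy above the reactant at its lowest located minimum at ωB97M-V/def2-TZVP//B3LYP-D3(BJ)/def2-SVP in the gas phase on the one-five hydrogen shift to E-alkene path, 40.4 kcal/mol, is higher than that on the one-seven hydrogen shift to EZ-alkenes path, 27.9 kcal/mol. As for the size of the gap, the blind forecast of 8.0 kcal/mol for the gap by which the one-seven hydrogen shift to EZ-alkenes path would lie below the other, both barriers taken in electronic energy above the reactant at its lowest located minimum at ωB97M-V/def2-TZVP//B3LYP-D3(BJ)/def2-SVP in the gas phase, came out 4.5 kcal/mol too small.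

What happens to H11 on the way? The bond orders are of Wiberg's kind, in the IAO basis, at B3LYP-D3(BJ)/def2-SVP. Take the one-seven path: the optimised structure has 1.38 Å for H11-C9 and 1.38 Å for H11-C11 at the transition state of the one-seven hydrogen shift to EZ-alkenes path. In terms of bond order, H11-C9 stands at 48% of its change in bond order, and H11-C11 stands at 52% of its change in bond order. At the transition state of the one-seven hydrogen shift to EZ-alkenes path, H11-C11 and H11-C9 are about equally far along.

Now turn to the other path. Its saddle point comes with 1.47 Å for H11-C7 and 1.42 Å for H11-C11 at the transition state of the one-five hydrogen shift to E-alkene path. H11-C7 at the transition state of the one-five hydrogen shift to E-alkene path, 1.47 Å, is longer than H11-C11, 1.42 Å. On the bond-order side, H11-C7 stands at 46% of its change in bond order at the transition state of the one-five hydrogen shift to E-alkene path, and H11-C11 stands at 52% of its change in bond order.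

Which way do the computed barriers point? The one-seven hydrogen shift to EZ-alkenes path is favoured over the one-five hydrogen shift to E-alkene path, of the paths computed. For the gap between the two saddle points, the barrier in electronic energy above the reactant at its lowest located minimum at ωB97M-V/def2-TZVP//B3LYP-D3(BJ)/def2-SVP in the gas phase of the one-seven hydrogen shift to EZ-alkenes path lies 12.5 kcal/mol below that of the one-five hydrogen shift to E-alkene path.

What sets the two transition states apart? Look at the bond that both paths break. H11-C11 at the transition state of the one-five hydrogen shift to E-alkene path, 1.42 Å, is longer than that bond at the transition state of the one-seven hydrogen shift to EZ-alkenes path, 1.38 Å. In bond order, the share of its change in bond order that H11-C11 has made at the transition state of the one-five hydrogen shift to E-alkene path, 52%, and that at the transition state of the one-seven hydrogen shift to EZ-alkenes path, 52%, are about the same. And the position along the path? The transition state is central in both paths. On the product side, the reaction energy in electronic energy between the separate, relaxed molecules of the two sides at ωB97M-V/def2-TZVP//B3LYP-D3(BJ)/def2-SVP in the gas phase on the one-seven hydrogen shift to EZ-alkenes path, 0.0 kcal/mol, is lower than that on the one-five hydrogen shift to E-alkene path, 2.6 kcal/mol.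

You can now hold the two levels side by side. The barrier in electronic energy above the reactant at its lowest located minimum at B3LYP-D3(BJ)/def2-SVP in the gas phase on the one-five hydrogen shift to E-alkene path, 38.6 kcal/mol, is higher than that on the one-seven hydrogen shift to EZ-alkenes path, 22.3 kcal/mol.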